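Which bonds change in the step `COC(=O)[C@:6]12[C@@H](C)C[C@H:4]([CH:5]=[CH:8]1)[O:2][C:9]2=O>>COC(=O)[C:6]1=[CH:8][CH:5]=[CH:4]C[C@@H]1C.O=[C:9]=[O:2]`, and how does its barrier stand within its class? As drawn, from left to right, this step is a retro-Diels-Alder loss of carbon dioxide from the bicyclic adduct of a 2-pyrone and an alkene. C6-C9 and C4-O2 are the two bonds that break, and no two atoms unbonded in the reactant become bonded. The reactant is a bicyclic lactone with C6 and C4 as its bridgeheads, joined by three two-atom bridges: C8 and C5, linked by a double bond; C9 and O2; and a methylene next to C4 with a methyl-bearing carbon next to C6. C6 also bears the methyl ester group, and C4 bears one hydrogen. C9 carries a carbonyl oxygen, and with O2 it leaves as carbon dioxide, `O=[C:9]=[O:2]`. C6-C8 rises to a double bond, C5-C4 rises to a double bond, and C8-C5 drops to a single bond. O2-C9 rises to a double bond. The other product, `COC(=O)C1=CC=CC[C@@H]1C`, is a six-membered carbocycle holding a conjugated diene. A solvent model enters by single points alone, on the geometries optimised in the gas phase; barriers are heights above the reactant at its lowest located minimum; the barriers told here are electronic energies, all at B3LYP-D3(BJ)/def2-SVP. For this step a barrier of 28.8 kcal/mol in the gas phase stands beside one of 27.9 kcal/mol in a conductor-like polarizable continuum model of toluene, and the shift is -0.9 kcal/mol. Across the 400 steps counted in this class, the median shift of the barrier is -0.9 kcal/mol; eight of ten lie between -1.2 kcal/mol and -0.3 kcal/mol; this step belongs to those counted and lies within that span. If a further step of this class is in question, its barrier in the gas phase less 0.9 kcal/mol stands for the one in the conductor-like model of toluene; the margin on that is 0.6 kcal/mol, the span's greatest distance from the median; the margin is on the shift alone, not on how true the continuum model is; with 0.6 kcal/mol of margin on 0.9 kcal/mol, eight cases of ten share the sign of the shift, while its size runs from -1.2 kcal/mol to -0.3 kcal/mol. For the step at hand, 28.8 kcal/mol less 0.9 kcal/mol gives 27.9 kcal/mol, the very value computed in the conductor-like model of toluene, to the tenth; the barrier in the gas phase, left as it is, lies 0.9 kcal/mol from the value computed in the conductor-like model of toluene. With the geometries unchanged, a better level, ωB97M-V/def2-TZVP, gives this step a gas-phase barrier of 35.9 kcal/mol.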